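Take the two molecules as drawn, `[CH:9]1=[CH:3][C@H:8](Cc2ccccc2)[CH2:7]1` and `O=C([C@H:8]1[CH:3]=[CH:9][CH2:7]1)C(F)(F)F`. What do you see? Both are four-membered rings with one double bond, between C3 and C9. C7 is a plain methylene. C8 carries the one group that differs: a benzyl group in one member, a trifluoroacetyl group in the other. Now follow the reaction of the benzyl member, `c1ccc(C[C@H:8]2[CH:3]=[CH:9][CH2:7]2)cc1>>c1ccc(C/[CH:8]=[CH:3]/[CH:9]=[CH2:7])cc1`. C8-C7 breaks and the ring opens. C8-C3 rises to a double bond, C9-C7 rises to a double bond, and C3-C9 drops to a single bond. The trifluoroacetyl member makes the same changes. The products are the dienes `[CH2:7]=[CH:9]/[CH:3]=[CH:8]/Cc1ccccc1` and `[CH2:7]=[CH:9]/[CH:3]=[CH:8]/C(=O)C(F)(F)F`. Where does the change sit? The group stands directly on C8, an atom of the bond that breaks.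

What would you say from the structures alone? The forecaster expected the benzyl group to behave like a simple alkyl group. It reasoned that the methylene would keep the phenyl ring out of conjugation with the forming diene. The trifluoroacetyl group was thought to be different in kind. The forecaster reasoned that its carbonyl would accept electron density from the breaking bond. It thought that the three fluorines would make that carbonyl an especially good acceptor. It also expected the carbonyl to begin conjugating with the new double bond. The forecaster concluded that the trifluoroacetyl member would have the lower barrier. It also guessed how wide the gap would be.

Unless something else is named, an energy here is an electronic energy at ωB97M-V/def2-TZVP on geometries from B3LYP-D3(BJ)/def2-SVP in the gas phase, and a barrier is counted from the reactant at its lowest located minimum. On the direction of the effect: the blind forecast that the trifluoroacetyl member would have the lower barrier holds: the barrier in electronic energy above the reactant at its lowest located minimum at ωB97M-V/def2-TZVP//B3LYP-D3(BJ)/def2-SVP in the gas phase for the benzyl member, 35.7 kcal/mol, is higher than that for the trifluoroacetyl member, 33.8 kcal/mol. The blind forecast of 4.0 kcal/mol for the gap by which the trifluoroacetyl member would lie below the other, both barriers taken in electronic energy above the reactant at its lowest located minimum at ωB97M-V/def2-TZVP//B3LYP-D3(BJ)/def2-SVP in the gas phase, came out 2.1 kcal/mol too large.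

How far apart do the two barriers stand? The barrier in electronic energy above the reactant at its lowest located minimum at ωB97M-V/def2-TZVP//B3LYP-D3(BJ)/def2-SVP in the gas phase of the trifluoroacetyl member lies 1.9 kcal/mol below that of the benzyl member.

Now open the two transition states. The group stands on C8. The bond to ask about is C8-C7, the one that breaks. Bond orders are Wiberg bond orders in the IAO basis, at B3LYP-D3(BJ)/def2-SVP. The share of its change in bond order that C8-C7 has made at the transition state of the benzyl member, 43%, and that at the transition state of the trifluoroacetyl member, 44%, are about the same.

Where on the path does each saddle point stand? The transition state is central in both members.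

And where does the step end? The reaction energy in electronic energy between the separate, relaxed molecules of the two sides at ωB97M-V/def2-TZVP//B3LYP-D3(BJ)/def2-SVP in the gas phase for the benzyl member, -9.8 kcal/mol, is higher than that for the trifluoroacetyl member, -12.1 kcal/mol.

One last question: what do the barriers look like on the geometry's own level? The barrier in electronic energy above the reactant at its lowest located minimum at B3LYP-D3(BJ)/def2-SVP in the gas phase for the trifluoroacetyl member, 30.2 kcal/mol, is lower than that for the benzyl member, 33.4 kcal/mol.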